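`C[C:1]([CH3:2])=[CH:7][N-:4][N+:8]#[C:10]C(F)F`

Two methyl groups sit on C1 and a difluoromethyl group sits on C10 in the reaction `C[C:1]([CH3:2])=[CH:7][N-:4][N+:8]#[C:10]C(F)F>>C[C:1](=[CH2:2])/[CH:7]=[N:4]\[N:8]=[CH:10]\C(F)F`. As drawn, from left to right, this step is a [1,6] shift of hydrogen from a methyl group, cis to the dipole on the far carbon of the vinyl group, to the nitrile carbon of an N-vinyl nitrile imine, giving an azine. This shift is one of two rival steps of this nitrile imine, and this calculation does not show it to beat the other, ring closure to a 4H-pyrazole. In the nitrile imine, C2 is one of the two methyl carbons on C1 and carries H2 among its three hydrogens. C1 is joined to C7 by a double bond, and C7 carries one hydrogen and is bonded to N4. N4 bears the negative formal charge and N8 the positive one, and N8 is joined to the nitrile carbon C10 by a triple bond. The azine carries no formal charges. On the product side H2-C10 is the new bond and H2-C2 is gone: H2 passes from C2 to C10, which bears the former H2, the difluoromethyl group and a double bond to N8. C2 becomes a methylene end: C2-C1 rises to a double bond. C1-C7 drops to a single bond, and C7-N4 rises to a double bond. As drawn, C1 and N8 stand cis across C7-N4, and N4 and the difluoromethyl group stand trans across the double bond at C10. One set of geometries, optimised at B3LYP-D3(BJ)/def2-SVP, serves both levels; electronic energies in the gas phase are used throughout; a reaction energy is the difference between the reactant and the product, each at its lowest located minimum. At B3LYP-D3(BJ)/def2-SVP this step's reaction energy is -22.1 kcal/mol; at B3LYP-D3(BJ)/def2-TZVP it is -22.8 kcal/mol; the shift is -0.7 kcal/mol. For this class (99 counted steps), the median shift is -1.4 kcal/mol, with eight of ten between -1.9 kcal/mol and -0.7 kcal/mol; this step is among those counted and lies at the upper end of that span. On a further step of the class, the reaction energy at B3LYP-D3(BJ)/def2-TZVP is estimated as the one at B3LYP-D3(BJ)/def2-SVP less 1.4 kcal/mol; 0.7 kcal/mol is the margin, that span's farthest reach from its median; the margin is on the shift between the two levels alone, not on how accurate either level is. On this step: -22.1 kcal/mol less 1.4 kcal/mol gives -23.5 kcal/mol, against -22.8 kcal/mol at B3LYP-D3(BJ)/def2-TZVP; the two values lie 0.7 kcal/mol apart, inside the margin; taken over unchanged, the value at B3LYP-D3(BJ)/def2-SVP would lie just as far, 0.7 kcal/mol, from the one at B3LYP-D3(BJ)/def2-TZVP.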